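`N/[CH:4]=[CH:1]\C[C:8](=O)[NH2:6]`

Four atoms carry every change in this step: C1, C4, N6 and C8, and at the saddle point the reacting atoms form a ring of four. The whole step reads `N/[CH:4]=[CH:1]\C[C:8](=O)[NH2:6]>>N[CH:4]([CH:1]1C[C:8]1=O)[NH2:6]`.

What does the reactant `N/[CH:4]=[CH:1]\C[C:8](=O)[NH2:6]` offer? C4 and C1 are joined by a double bond, and C4 also bears an amino group. From C1 a methylene group leads on to the carbonyl carbon C8, which holds the amide nitrogen N6.

Which bonds must change to reach `N[CH:4]([CH:1]1C[C:8]1=O)[NH2:6]`? C8-N6 breaks. N6-C4 forms, so C4 ends up bearing two amino groups. C8-C1 forms, and C1, the methylene carbon and C8 then make up a three-membered ring that keeps the carbonyl oxygen on C8. C4-C1 drops to a single bond. In short, the amide nitrogen and the acyl carbon it was attached to add across the old double bond, one to each carbon.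

Where do the structures come from? The saddle point and the minima on either side of it were optimised at B3LYP-D3(BJ)/def2-SVP in the gas phase. Every other level named below is a single point on those structures.

Before any energy is quoted, a convention is needed: what follows is electronic energy at B3LYP-D3(BJ)/def2-SVP in the gas phase wherever nothing else is named, with each barrier counted from the minimum at the reactant end of the path.

How high does the saddle point stand above the reactant minimum? For this migration the calculation finds a barrier in electronic energy above the minimum at the reactant end of the path at B3LYP-D3(BJ)/def2-SVP in the gas phase that comes to 75.5 kcal/mol.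

What does the same question yield once the dispersion term is left out? The answer is a barrier in electronic energy above the minimum at the reactant end of the path at B3LYP/def2-SVP//B3LYP-D3(BJ)/def2-SVP in the gas phase that comes to 75.9 kcal/mol.

And at the next level in the series? Here the same set of structures yields a barrier in electronic energy above the minimum at the reactant end of the path at M06-2X/def2-TZVP//B3LYP-D3(BJ)/def2-SVP in the gas phase that comes to 77.0 kcal/mol.

One level remains. It assigns to the step a barrier in electronic energy above the minimum at the reactant end of the path at ωB97M-V/def2-TZVP//B3LYP-D3(BJ)/def2-SVP in the gas phase that comes to 76.0 kcal/mol.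

How does the product minimum lie against the reactant minimum? At the level of the geometries the step has a 46.5 kcal/mol reaction energy in electronic energy between the minima at the two ends of the path at B3LYP-D3(BJ)/def2-SVP in the gas phase. The dispersion-free single points give a 46.2 kcal/mol reaction energy in electronic energy between the minima at the two ends of the path at B3LYP/def2-SVP//B3LYP-D3(BJ)/def2-SVP in the gas phase. Next comes a 42.5 kcal/mol reaction energy in electronic energy between the minima at the two ends of the path at M06-2X/def2-TZVP//B3LYP-D3(BJ)/def2-SVP in the gas phase. The series closes with a 42.8 kcal/mol reaction energy in electronic energy between the minima at the two ends of the path at ωB97M-V/def2-TZVP//B3LYP-D3(BJ)/def2-SVP in the gas phase.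

Now the shifts of the barrier against the level of the geometries, in the same order. What does the dispersion term do? At B3LYP-D3(BJ)/def2-SVP, in electronic energy, the D3(BJ) dispersion term moves the barrier, counted from the minimum at the reactant end of the path, by 0.4 kcal/mol, which counts as about the same.

What comes of the first change of level? In electronic energy in the gas phase, the change from B3LYP-D3(BJ)/def2-SVP to M06-2X/def2-TZVP//B3LYP-D3(BJ)/def2-SVP raises the barrier, counted from the minimum at the reactant end of the path, by 1.5 kcal/mol.

And of the second? In electronic energy in the gas phase, the change from B3LYP-D3(BJ)/def2-SVP to ωB97M-V/def2-TZVP//B3LYP-D3(BJ)/def2-SVP moves the barrier, counted from the minimum at the reactant end of the path, by 0.5 kcal/mol, which counts as about the same.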